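`C/[CH:7]=[N+:6](/C)[O-:4].c1cc(C[C:1]#[CH:9])co1>>C[C@H:7]1[N:6](C)[O:4][CH:9]=[C:1]1Cc1ccoc1`

`C/[CH:7]=[N+:6](/C)[O-:4].FC(F)(F)OC[C:1]#[CH:9]>>C[C@H:7]1[N:6](C)[O:4][CH:9]=[C:1]1COC(F)(F)F`

As drawn, from left to right, either reaction is a 1,3-dipolar cycloaddition of a nitrone to an alkyne.

One group separates the two structures: the methylene group on the alkyne carries a 3-furyl ring in the 3-furyl member and a trifluoromethoxy group in the trifluoromethoxy member. The nitrone is the same in each case: carbon C7, bearing one hydrogen and a methyl group, is double-bonded to N6, which carries a methyl group and a positive formal charge, and O4 on N6 carries the negative formal charge. The other molecule is a terminal alkyne, with the hydrogen on C9 and the methylene on C1. In either member two bonds form, C7-C1 and O4-C9. C7-N6 drops to a single bond, and C1-C9 drops to a double bond. The changed group is bonded to the methylene, which stands next to C1, an atom that gains a bond; the group is bonded to none of the reacting atoms. Each product is a neutral five-membered ring of O4, N6, C7, C1 and C9, with methyl groups on N6 and C7, a hydrogen on C9, and the methylene with its group on C1.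

The level B3LYP-D3(BJ)/def2-SVP and the gas phase hold for every barrier here; no lower barrier is named where the two lie within 1.0 kcal/mol; both kinds of energy are asked on one set of geometries, optimised at B3LYP-D3(BJ)/def2-SVP, with the harmonic frequencies from there; for either member a barrier is the height above the separated molecules; for the free energies every molecule counts as an ideal gas at 1 atm and 298.15 K; two freely moving molecules have become one body at the saddle point, which trades translation and rotation for vibration, and the free energy counts this trade where the electronic energy does not.

In electronic energy the barrier is 9.1 kcal/mol for the 3-furyl member and 4.9 kcal/mol for the trifluoromethoxy member; the trifluoromethoxy member's is the lower by 4.2 kcal/mol.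

The 3-furyl member's barrier stands at 23.6 kcal/mol and the trifluoromethoxy member's at 19.6 kcal/mol in free energy, a gap of 4.0 kcal/mol with the trifluoromethoxy member as the lower.

From electronic energy to free energy the 3-furyl member's barrier moves by +14.5 kcal/mol and the trifluoromethoxy member's by +14.7 kcal/mol: the gap (the trifluoromethoxy member's barrier less the 3-furyl member's) goes from -4.2 kcal/mol to -4.0 kcal/mol and so moves by 0.2 kcal/mol.

Over 264 counted pairs, made of 272 reactions of this class, the same change of the kind of energy moves a barrier by 13.4 kcal/mol in the median and a pair's gap by 0.5 kcal/mol, sizes without sign; eight of ten gaps move by 0.9 kcal/mol or less; 181 of the pairs have a gap that is called in electronic energy: in free energy the order is kept in 162 of these, turned round in none and too close to call in 19; the count holds this pair too.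

Turning to a further pair of the class, the gap in free energy is estimated as the gap in electronic energy, plus or minus 0.9 kcal/mol in eight cases of ten; against a gap's 0.5 kcal/mol, a barrier's own median move is 13.4 kcal/mol: twice as much or more; the 0.9 kcal/mol comes from the spread of the gaps' moves and holds nothing of the error of the harmonic treatment.

Worked on this pair: a move of 0.2 kcal/mol, within the 0.9 kcal/mol that eight of ten keep; the trifluoromethoxy member has the lower barrier in electronic energy and in free energy alike: the order holds.

How often such an estimate holds was counted on some computed cases of the class; for further cases it may hold less often.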